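`COC[C:7]#[N+:5][CH-:3]/[C:8](C)=[N:1]/C`

One bond to make, C7-N1, and none to break, going by the drawing: `COC[C:7]#[N+:5][CH-:3]/[C:8](C)=[N:1]/C>>COC[c:7]1[n:1](C)[c:8](C)[cH:3][n:5]1`. As drawn, from left to right, this step is a ring closure of a C-imidoyl nitrile ylide to an imidazole.

Notes to self on the atoms. C7 carries the methoxymethyl group and is drawn triple-bonded to N5, which has the formal plus charge. C3 carries one hydrogen and the formal minus charge. C8 carries a methyl group and is drawn double-bonded to N1, which carries the other methyl group. The product has a five-membered ring. On the way there, C7-N5 drops to a double bond, C8-N1 drops to a single bond and C3-C8 rises to a double bond, and both formal charges are gone.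

For the questions ahead, by bond order is meant the Wiberg bond order in the IAO basis, by charge the IAO charge, at B3LYP-D3(BJ)/def2-SVP. How far apart are C7 and N1 at the saddle point? How much of the new bond exists there, and where do the neighbouring bonds stand? Does charge move on the two closing atoms? How high is the climb, and where does the step end?

The optimised saddle point has C7-N1 measuring 2.61 Å at the transition state. Its new bond appears as C7-N1 with a bond order of 0.18. C7-N1 has covered 9% of the way to its product bond order. For the bonds along the chain, the calculation has C3-C8 with a bond order of 1.15, C7-N5 with a bond order of 2.05 and C8-N1 with a bond order of 1.70. The transition state is early.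

Now the charges on the closing atoms. The path starts with C7 with a charge of -0.02 e at the reactant end of the path and then has C7 with a charge of 0.05 e at the transition state. The other end of the new bond starts with N1 with a charge of -0.33 e at the reactant end of the path and then has N1 with a charge of -0.33 e at the transition state.

Now the energy. Unless something else is named, an energy here is a free energy (harmonic, 1 M) at ωB97M-V/def2-TZVP on geometries from B3LYP-D3(BJ)/def2-SVP in the gas phase, and a barrier is counted from the reactant at its lowest located minimum. The ring closure faces a barrier in free energy (harmonic, 1 M) above the reactant at its lowest located minimum at ωB97M-V/def2-TZVP//B3LYP-D3(BJ)/def2-SVP in the gas phase that comes to 1.9 kcal/mol. The step closes with a -62.7 kcal/mol reaction energy in free energy (harmonic, 1 M) between the separate, relaxed molecules of the two sides at ωB97M-V/def2-TZVP//B3LYP-D3(BJ)/def2-SVP in the gas phase.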